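`C[O:8][CH2:7][C@@:4](C)(O)[CH2:6]O`

How do a methoxy group and a hydroxymethyl carbon trade places across a carbon-carbon bond, and what does that cost?

Good question; let us take it slowly, beginning with the drawing. C4 carries a methyl group, a hydroxyl group and two carbons: C6, which bears a hydroxyl group of its own, and the methylene carbon C7. C7 carries the methoxy oxygen O8. The reaction as drawn is `C[O:8][CH2:7][C@@:4](C)(O)[CH2:6]O>>C[O:8][C@@:4](C)(O)[CH2:7][CH2:6]O`.

Compare the two sides. C7-C6 and C4-O8 form, while C4-C6 and C7-O8 break. So O8 moves from C7 to C4, and C6 moves from C4 to C7. The methyl and hydroxyl groups stay on C4, and no bond to hydrogen is on the list. At the transition state the reacting atoms form a ring of four atoms.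

From the structures alone, here is what one would expect. The forecaster reasoned that the exchange would be costly because two bonds would have to weaken at once. It thought that O8 could use a lone pair to bridge the two carbons cheaply. C6 has no lone pair to offer, so its bridging should be the hard part and should drive the barrier up. The forecaster judged that these two contributions would fix the height of the barrier. The forecaster argued that the hydroxyl group on C4 would ease the electron deficiency there as C6 departs. It expected C4-C6 to change before C7-O8, and it expected the path to run in two stages. The forecaster assumed that the two isomers would be of similar stability, so the transition state should sit central.

Now to the calculation, and two conventions for what comes. Barriers are counted from the minimum at the reactant end of the path; unless something else is named they are given in electronic energy, in the gas phase, at B3LYP-D3(BJ)/def2-SVP. Likewise, charges are IAO charges and bond orders are Wiberg bond orders in the IAO basis.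

Look at the pair C4-C6 and C7-O8 on the way up: 24% into the stretch of the path in which the bonds change, the electronic energy at B3LYP-D3(BJ)/def2-SVP in the gas phase stands at 72.9 kcal/mol above the minimum at the reactant end of the path; C7-C6 is 2.26 Å long (bond order 0.13), C4-O8 is 2.45 Å long (0.04), C4-C6 is 2.08 Å long (0.57), C7-O8 is 1.86 Å long (0.61).

Do the bonds change together or one after the other? Along the path C4-O8 lags behind C4-C6. For the two bonds that break, C4-C6 reaches half of its change at 29% of the stretch of the path in which the bonds change, and C7-O8 reaches half of its change at 29% of that stretch. The blind forecast that C4-C6 would change before C7-O8 along the path stays open: the calculation does not settle it. The forecast that the path would run in two stages does not hold: the path has a single stage.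

Where does the transition state lie? The transition state lies at 41% of the stretch of the path in which the bonds change. Regarding its position, the blind forecast that the transition state would be central holds: judged by how far the bond changes have come at the transition state, 49% on average (under 40% early, over 60% late), the transition state is central; the per cent of the stretch says where it lies on the way, which is another measure.

Now turn to C4-O8 and C7-C6, the two new bonds: 97% into the stretch of the path in which the bonds change, the electronic energy at B3LYP-D3(BJ)/def2-SVP in the gas phase stands at 22.8 kcal/mol above the minimum at the reactant end of the path; C7-C6 is 1.52 Å long (bond order 0.99), C4-O8 is 1.79 Å long (0.73), C4-C6 is 2.52 Å long (0.01), C7-O8 is 2.42 Å long (0.01). At 97% of that stretch the path is not yet at its end: the energy there lies 29.7 kcal/mol above the minimum at the product end of the path. The calculation gives a reaction energy in electronic energy between the minima at the two ends of the path at B3LYP-D3(BJ)/def2-SVP in the gas phase that comes to -6.9 kcal/mol. At this level the product lies further below the reactant than the forecaster's guess of similar stability suggested.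

How high is the climb, then? It comes out as a barrier of 94.1 kcal/mol in electronic energy above the minimum at the reactant end of the path at ωB97M-V/def2-TZVP//B3LYP-D3(BJ)/def2-SVP in the gas phase. For the path itself, the optimised structures have a barrier of 88.8 kcal/mol in electronic energy above the minimum at the reactant end of the path at B3LYP-D3(BJ)/def2-SVP in the gas phase. The blind forecast of 55.0 kcal/mol for the barrier in electronic energy above the minimum at the reactant end of the path at B3LYP-D3(BJ)/def2-SVP in the gas phase lies 33.8 kcal/mol under the calculated value.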